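Notes for later, on one addition step. Start at the reactant end, where every bond still stands as drawn on the left: `CCC[C:7]#[N+:8][S-:5].C1C[C:6](=[O:3])CCO1>>CCC[C:7]1=[N:8][S:5][O:3][C:6]12CCOCC2`.

Reading the left side. The left-hand molecule is a three-carbon chain on C7, with C7 triple-bonded to N8 and N8 bonded to S5. N8 carries a formal plus charge and S5 a formal minus charge, so this molecule is neutral overall. The other molecule is a ketone built on a saturated six-membered ring with one oxygen in it, and the carbonyl group stands opposite that ring oxygen. Its carbonyl carbon is C6 and its carbonyl oxygen is O3.

Now the right side. Two bonds form: C7-C6 and S5-O3. C6-O3 drops to a single bond. C7-N8 is drawn triple on the left and double on the right. The formal charges on N8 and S5 are gone on the right. C6 has two ring carbons on both sides of the arrow, and on the right it carries O3 and C7 as well. S5 is bonded to N8 and O3 on the right. The product as drawn has two rings that share one carbon, a new five-membered ring and the old six-membered one. The ring oxygen and its four methylene groups stay as drawn on both sides.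

As drawn, from left to right, this step is a 1,3-dipolar cycloaddition of a nitrile sulfide to a carbonyl group. This way round is one of two ways in which these two partners could add; calculation alone does not settle which way such partners take in an experiment.

Conventions from here on: the level is B3LYP-D3(BJ)/def2-SVP in the gas phase, the energies are given in electronic energy and a barrier is counted from the complex of the two partners, unless something else is named. For the bonds, bond orders are Wiberg bond orders in the IAO basis and charges are IAO charges.

The atoms to watch along the path are the two pairs that must join, C7 with C6 and S5 with O3. Take C7-C6 and S5-O3 at this point: 2% into the stretch of the path in which the bonds change, the electronic energy at B3LYP-D3(BJ)/def2-SVP in the gas phase stands at 17.8 kcal/mol above the complex of the two partners; C7-C6 is 2.58 Å long (bond order 0.06), S5-O3 is 2.80 Å long (0.04).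

Next, the saddle point. Where does the transition state lie? 48% of the stretch of the path in which the bonds change lies before the transition state.

How high does it stand? The calculation gives a barrier of 28.1 kcal/mol at B3LYP-D3(BJ)/def2-SVP in the gas phase, in electronic energy, above the complex of the two partners. Beside it stands a barrier of 29.7 kcal/mol at ωB97M-V/def2-TZVP//B3LYP-D3(BJ)/def2-SVP in the gas phase, in electronic energy, above the complex of the two partners.

How far have the forming bonds come there? At the transition state the two forming bonds stand, on average, at 38% of their change in bond order; under 40% counts as early and over 60% as late, so it is early; the per cent of the stretch measures something else, the place on the way. The path has a single stage.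

Back to C7-C6 and S5-O3 at the next point: 49% into the stretch of the path in which the bonds change, the electronic energy at B3LYP-D3(BJ)/def2-SVP in the gas phase stands at 28.0 kcal/mol above the complex of the two partners; C7-C6 is 1.96 Å long (bond order 0.45), S5-O3 is 2.46 Å long (0.27).

The point at 49% of that stretch is not the path's end: its energy stands 30.8 kcal/mol above the minimum at the product end of the path. For the step as a whole, the calculation has a reaction energy of -2.8 kcal/mol at B3LYP-D3(BJ)/def2-SVP in the gas phase, in electronic energy, between the minima at the two ends of the path. On the same geometries the more reliable ωB97M-V/def2-TZVP gives this step a reaction energy of -16.0 kcal/mol.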